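`N#C[c:9]1[cH:2][cH:5]o[cH:8]1.COC[C:6](C)=[S:1]`

The bonds we have to make are C5-C6 and C8-S1, in the step `N#C[c:9]1[cH:2][cH:5]o[cH:8]1.COC[C:6](C)=[S:1]>>COC[C@:6]1(C)[C@H:5]2O[C@H:8]([C:9](C#N)=[CH:2]2)[S:1]1`. The step drawn here, read from left to right, is a hetero-Diels-Alder reaction of a diene with a thiocarbonyl compound. Partner A is `N#C[c:9]1[cH:2][cH:5]o[cH:8]1`, which bears C2, C5, C8 and C9, and partner B is `COC[C:6](C)=[S:1]`, which bears S1 and C6.

Let us read the board atom by atom. Partner A is a five-membered ring in which C5 and C8 are the two carbons bonded to oxygen, and C2 and C9 complete it. The cyano group stands on C9, right beside C8, while C2, C5 and C8 each carry hydrogen. In partner B, C6 carries a methyl group and the methoxymethyl group, and it is double-bonded to S1. Reading across to the product, C2-C9 rises to a double bond. C5-C2 drops to a single bond, C9-C8 drops to a single bond, and C6-S1 drops to a single bond. The ring oxygen ends up bridging C5 and C8. No bond is drawn as breaking outright.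

That leaves us with open questions. How long are the new contacts at the saddle point? Does the cyano group beside C8 make the two new bonds differ? Is there an intermediate on the way? How high is the climb?

Take the geometry. At the transition state the reacting atoms form a ring of six atoms, and the arrangement is endo. The optimised structure has 2.10 Å for C5-C6 and 2.41 Å for C8-S1 at the transition state. The same two bonds finish with C5-C6 measuring 1.59 Å at the product end of the path and C8-S1 measuring 1.90 Å.

To follow the bonding itself we need a scale. Bond orders are Wiberg bond orders in the IAO basis and charges are IAO charges, at B3LYP-D3(BJ)/def2-SVP. The bond order of C5-C6 at the transition state, 0.44, and that of C8-S1, 0.40, are about the same. Put as progress, C5-C6 has covered 47% of the way to its product bond order at the transition state, and C8-S1 has covered 43% of the way to its product bond order. C5-C6 and C8-S1 are about equally far along at the transition state. The two forming bonds have made 45% of their change in bond order on average at the transition state, and the transition state is central.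

What about the bonds of partner A that must change? The saddle point carries a C2-C9 bond order of 1.46 at the transition state, a C5-C2 bond order of 1.30 and a C9-C8 bond order of 1.23. And the carbon-sulfur double bond of partner B? There we find a C6-S1 bond order of 1.38.

So, the intermediate we asked about. The path has a single stage.

Now the height of the climb. Unless something else is named, barriers are counted from the separated molecules and given in electronic energy, in the gas phase, at ωB97M-V/def2-TZVP//B3LYP-D3(BJ)/def2-SVP. The calculation gives a 10.5 kcal/mol barrier in electronic energy above the separated molecules at ωB97M-V/def2-TZVP//B3LYP-D3(BJ)/def2-SVP in the gas phase.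

What does it cost to bend each partner into shape, and what does their contact return? The 17.6 kcal/mol of electronic energy to distort partner A, the 12.0 kcal/mol of electronic energy to distort partner B and the electronic interaction energy of -23.2 kcal/mol between them add up to the barrier of 6.4 kcal/mol in electronic energy above the separated molecules at B3LYP-D3(BJ)/def2-SVP in the gas phase.

And where does the step end? It closes with a -14.7 kcal/mol reaction energy in electronic energy between the separate, relaxed molecules of the two sides at ωB97M-V/def2-TZVP//B3LYP-D3(BJ)/def2-SVP in the gas phase.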